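A: Start from the bonds. In `COC[c:2]1cc[c:6]([O:7][CH2:5][CH:11]=[CH2:1])[cH:4][cH:10]1` the allyl group hangs on O7 through C5, and its free end is C1. C4-C1 forms and O7-C5 breaks. That gives `COC[C:2]1=[CH:10][C@@H:4]([CH2:1][CH:11]=[CH2:5])[C:6](=[O:7])C=C1`.

B: And the bonds between those two?

A: C6-O7 rises to a double bond, the carbonyl group of the product. C5-C11 rises to a double bond, and C11-C1 drops to a single bond; the alkene moves along the allyl chain. C4-C6 drops to a single bond. C4 now carries four single bonds.

B: Which atoms make up the ring at the saddle point?

A: C1, C11, C5, O7, C6 and C4, six of the eight labelled atoms, in a boat shape. C10 and C2 stand outside that ring.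

B: Where were the structures located?

A: The saddle point and the minima on both sides were optimised at B3LYP-D3(BJ)/def2-SVP in the gas phase. Every other level is a single point on those geometries.

B: Then the open questions. How high is the barrier at the level of the geometries? What do the other two levels give, and how far does each stand from it?

A: A convention comes ahead of any energy: unless something else is named, an energy here is an electronic energy at B3LYP-D3(BJ)/def2-SVP in the gas phase, and a barrier is counted from the reactant at its lowest located minimum. The calculation finds a 37.9 kcal/mol barrier in electronic energy above the reactant at its lowest located minimum at B3LYP-D3(BJ)/def2-SVP in the gas phase.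

B: And the energy of the product side against the reactant?

A: The same geometries yield a reaction energy in electronic energy between the separate, relaxed molecules of the two sides at B3LYP-D3(BJ)/def2-SVP in the gas phase that comes to 9.8 kcal/mol.

B: Now the level that keeps the name of the method and exchanges the basis set.

A: There the step has a 36.3 kcal/mol barrier in electronic energy above the reactant at its lowest located minimum at B3LYP-D3(BJ)/6-31G(d)//B3LYP-D3(BJ)/def2-SVP in the gas phase. As for the shift, in electronic energy in the gas phase, the change from B3LYP-D3(BJ)/def2-SVP to B3LYP-D3(BJ)/6-31G(d)//B3LYP-D3(BJ)/def2-SVP lowers the barrier, counted from the reactant at its lowest located minimum, by 1.6 kcal/mol.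

B: Its reaction energy?

A: The two sides are set apart by a reaction energy in electronic energy between the separate, relaxed molecules of the two sides at B3LYP-D3(BJ)/6-31G(d)//B3LYP-D3(BJ)/def2-SVP in the gas phase that comes to 8.9 kcal/mol.

B: That leaves the third level.

A: For it the single points return a 47.1 kcal/mol barrier in electronic energy above the reactant at its lowest located minimum at M06-2X/6-31G(d)//B3LYP-D3(BJ)/def2-SVP in the gas phase. Alongside stands a reaction energy in electronic energy between the separate, relaxed molecules of the two sides at M06-2X/6-31G(d)//B3LYP-D3(BJ)/def2-SVP in the gas phase that comes to 11.5 kcal/mol.

B: And against the level of the geometries?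

A: In electronic energy in the gas phase, the change from B3LYP-D3(BJ)/def2-SVP to M06-2X/6-31G(d)//B3LYP-D3(BJ)/def2-SVP raises the barrier, counted from the reactant at its lowest located minimum, by 9.2 kcal/mol.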